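`CO[C:1](=[O:3])[CH-:6][N+:8]#[C:2]c1ccc(F)cc1>>CO[c:1]1[o:3][c:2](-c2ccc(F)cc2)[n:8][cH:6]1` and `CO[C:1](=[O:3])[CH-:6][N+:8]#[C:2]c1ccc(C#N)cc1>>CO[c:1]1[o:3][c:2](-c2ccc(C#N)cc2)[n:8][cH:6]1`.

Read from left to right, both reactions drawn here are of one class: each is a ring closure of a C-acyl nitrile ylide to an oxazole.

Common to the 4-fluorophenyl member and the 4-cyanophenyl member is the reacting chain of atoms. In each reactant, a methyl ester group is attached through its carbonyl carbon C1 to C6, which carries one hydrogen and the formal negative charge. The carbonyl oxygen O3 is double-bonded to C1. C6 is bonded to N8, which bears the formal positive charge and is joined by a triple bond to C2, and C2 carries an aryl group. The new bond is C2-O3, between the carbonyl oxygen and the carbon at the other end of the chain. It closes a ring through O3, C1, C6, N8 and C2. Neither reaction is drawn with a broken connection between two atoms. In the drawing, C1-O3 drops to a single bond, C6-C1 rises to a double bond, and C2-N8 changes from a triple to a double bond. The one change between the members lies in the aryl group on C2, an atom that gains a bond: the 4-fluorophenyl member has a fluorine atom at the para position of that ring, and the 4-cyanophenyl member has a cyano group there. This position is neither a reacting atom nor a neighbour of one. Each product is a five-membered oxazole ring, with a methoxy group on one ring carbon and the aryl group on the ring carbon between oxygen and nitrogen.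

Each structure is the one optimised in the gas phase, with the solvent model added by a single-point calculation; the zero of both barriers is the reactant at its lowest located minimum; the barriers are given in electronic energy, all of them at B3LYP-D3(BJ)/def2-SVP; no lower barrier is named where the two lie within 1.0 kcal/mol.

In the gas phase one finds a barrier of 7.1 kcal/mol for the 4-fluorophenyl member and of 5.7 kcal/mol for the 4-cyanophenyl member; the 4-cyanophenyl member's is the lower by 1.4 kcal/mol.

The 4-fluorophenyl member comes to a barrier of 9.3 kcal/mol in a conductor-like polarizable continuum model of acetonitrile, the 4-cyanophenyl member to one of 7.2 kcal/mol, a gap of 2.1 kcal/mol with the 4-cyanophenyl member as the lower.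

Set against the gas phase, the conductor-like model of acetonitrile moves the 4-fluorophenyl member's barrier by +2.2 kcal/mol and the 4-cyanophenyl member's by +1.5 kcal/mol; with its sign, as the 4-cyanophenyl member's barrier less the 4-fluorophenyl member's, the gap reads -1.4 kcal/mol and then -2.1 kcal/mol: a move of 0.7 kcal/mol.

Among 39 counted pairs that 40 reactions of the class form, a single barrier moves by a median of 1.4 kcal/mol, the gap of a pair by a median of 0.5 kcal/mol, signs left aside; eight of ten gaps stay within 1.1 kcal/mol; of the 22 pairs whose gap is called in the gas phase, the order in the conductor-like model of acetonitrile is the same in 14, the reverse in none and too close to call in 8; this pair is one of those counted.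

If a further pair of this class is in question, the gap in the gas phase stands for the gap in the conductor-like model of acetonitrile, give or take 1.1 kcal/mol in eight cases of ten; a barrier by itself moves by 1.4 kcal/mol in the median, at least twice as far as a gap (0.5 kcal/mol); these numbers leave aside how near the continuum model comes to the truth.

Here the gap moves by 0.7 kcal/mol, which is within the allowance of 1.1 kcal/mol; the 4-cyanophenyl member has the lower barrier in the gas phase and in the conductor-like model of acetonitrile alike: the order holds.

How often such an estimate holds was counted on some computed cases of the class; for further cases it may hold less often.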